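How high is the barrier for this step, and how close did a forecast from the structures alone come?

Start with what the forecaster saw: the drawn structures and the bonds that change, and nothing from the calculation. Here is the step as drawn: `C[SiH:4](C)[O:8]/[CH:6]=[CH:3]\[CH:9]=[N:2]\c1ccc(Cl)cc1>>C[SiH:4](C)[N:2](c1ccc(Cl)cc1)/[CH:9]=[CH:3]\[CH:6]=[O:8]`. In the reactant, Si4 is bonded to O8, and a chain runs from O8 through C6, C3 and C9 to N2, which carries the chlorophenyl ring. In the product, Si4 is bonded to N2. N2-Si4 forms and O8-Si4 breaks. C9-C3 and C6-O8 each rise to a double bond, while N2-C9 and C3-C6 each drop to a single bond.

As drawn, from left to right, this step is a 1,5-shift of a silyl group from oxygen to nitrogen.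

From these structures the forecaster reasoned that silicon could become pentacoordinate. It pictured the departing oxygen and the arriving nitrogen in roughly opposite positions around silicon. The forecaster argued that the two methyl groups and the hydride should add little cost to that arrangement. In the forecaster's view the silicon-oxygen bond should be stretched at the saddle point, and the silicon-nitrogen bond should be partly formed. The forecaster judged that the strong bond lost and the conjugated product gained should roughly balance, so the transition state should sit near the middle of the path. The forecaster inferred a figure for the barrier from the good alignment it expected along the chain.

Now let us take the calculation, beginning with the saddle point itself. The optimised structure has a single imaginary frequency of 116i cm-1. Of the stretching of the two forming and breaking bonds in the imaginary mode, N2-Si4 makes up 67%.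

Next, the two bonds to silicon, one at a time. The oxygen side shows O8-Si4 measuring 1.72 Å at the reactant end of the path and then O8-Si4 measuring 1.87 Å at the transition state. The forecast of 1.92 Å for O8-Si4 came out 0.05 Å too long, which counts as a hit.

The path ends with N2-Si4 measuring 1.84 Å at the product end of the path. The saddle point has N2-Si4 measuring 2.07 Å at the transition state. The forecast of 2.20 Å for N2-Si4 came out 0.13 Å too long, which counts as a hit.

With the geometry in hand, we can ask about the height. Here is the convention: barriers are counted from the minimum at the reactant end of the path; unless something else is named they are given in electronic energy, in the gas phase, at M06-2X/def2-TZVP//B3LYP-D3(BJ)/def2-SVP. The calculation gives a barrier of 8.6 kcal/mol in electronic energy above the minimum at the reactant end of the path at M06-2X/def2-TZVP//B3LYP-D3(BJ)/def2-SVP in the gas phase. The blind forecast of 22.0 kcal/mol for the barrier in electronic energy above the minimum at the reactant end of the path at M06-2X/def2-TZVP//B3LYP-D3(BJ)/def2-SVP in the gas phase came out 13.4 kcal/mol too high.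

Last comes the look of the transition state, and one more convention: the charges are IAO charges and the bond orders are of Wiberg's kind, in the IAO basis, at B3LYP-D3(BJ)/def2-SVP. Silicon carries 1.15 e on Si4 at the reactant end of the path and then 1.09 e on Si4 at the transition state. Oxygen carries -0.53 e on O8 at the reactant end of the path and then -0.48 e on O8 at the transition state. Along the chain, the saddle point shows a bond order of 1.29 for C9-C3 and a bond order of 1.35 for C6-O8. The other two chain bonds stand at a bond order of 1.57 for N2-C9 and a bond order of 1.47 for C3-C6. Around silicon we find a bond order of 0.46 for N2-Si4 and a bond order of 0.49 for O8-Si4. N2-Si4 has made 60% of its change in bond order, and O8-Si4 has made 35% of its change in bond order. At the transition state, O8-Si4 is less advanced than N2-Si4. The two forming and breaking bonds have made 47% of their change in bond order on average at the transition state, with a synchronicity of 0.73 at the transition state. The blind forecast that the transition state would be central holds: the saddle point is central.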